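`C[C:7](=O)[OH:1].N[CH:2](O)O`

The bonds that have to be made and broken, C2-C7, H2-O1, C2-H2 and C7-O1, are those between the named atoms of `C[C:7](=O)[OH:1].N[CH:2](O)O>>C[C:7](=O)[C:2](N)(O)O.[OH2:1]`.

The class of this step gathers steps that start from two molecules, drawn from a public data set and recomputed at one level, in each of which, as here, a carbon-carbon bond forms, a hydrogen-oxygen bond forms, a carbon-hydrogen bond breaks and a carbon-oxygen bond breaks.

The sorting looks at the changing bonds and at which of them share an atom, at nothing beyond in the molecules; the members hold up to 10 non-hydrogen atoms.

C2-C7 forms and H2-O1 forms, while C2-H2 breaks and C7-O1 breaks. One molecule is acetic acid. Its carboxyl carbon C7 bears a methyl group and two oxygens: the carbonyl oxygen and the singly bonded O1, which carries a hydrogen of its own. The other molecule has a single carbon, C2, which bears an amino group, two hydroxyl groups and H2, the one hydrogen on that carbon. As drawn, C2 has no carbon neighbour, and the methyl carbon is the one carbon neighbour of C7. The reacting atoms at C2 and C7 thus come from two different molecules, and the carbon-hydrogen bond and the carbon-oxygen bond that break lie one in each. At the saddle point C2, C7, O1 and H2 form a ring of four atoms, each side of it one of the four changing bonds. The new C2-C7 bond makes C7 a ketone carbon bearing the methyl group, the carbonyl oxygen and C2, and C2 now bears C7, the amino group and the two hydroxyl groups. O1, with its own hydrogen and the former H2, leaves as water.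

One level throughout, B3LYP-D3(BJ)/def2-SVP, gas phase, geometries and harmonic frequencies included; in this class two molecules meet at the saddle point; each barrier is taken from the separated molecules.

At absolute zero the vibrations still hold energy, the zero-point energy; its change up to the saddle point corrects the electronic barrier.

With zero-point energy the barrier of this step reads 67.7 kcal/mol, in electronic energy 71.4 kcal/mol: they differ by the correction, -3.7 kcal/mol.

71 steps of the class are counted: their median correction is -3.0 kcal/mol, and four of five run from -4.0 kcal/mol to -2.1 kcal/mol; this step's correction lies inside that range.

On a further step of the class take 3.0 kcal/mol off the electronic barrier and keep a margin of 1.0 kcal/mol: that held in at least four of five counted steps.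

Tried on this step: 71.4 kcal/mol with 3.0 kcal/mol taken off comes to 68.4 kcal/mol; the calculation gives 67.7 kcal/mol: 0.7 kcal/mol off, inside the margin.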